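In `Fc1c(F)c(F)c([C@H:1]2[CH:9]=[CH:11][CH2:3][CH:6]=[CH:8]2)c(F)c1F>>Fc1c(F)c(F)c(-[c:1]2[cH:9][cH:11][cH:3][cH:6][cH:8]2)c(F)c1F.[H][H]`, C1 bears a pentafluorophenyl ring and one hydrogen, H1. The pentafluorophenyl ring is attached through its one carbon without fluorine, and both ring carbons beside that attachment point carry fluorine. C3 bears two hydrogens, H3 and one unlabelled, and no other group. Four alkene carbons stand next to these two atoms, each with one hydrogen: C9 and C8 on C1, C11 and C6 on C3. The central ring runs C1, C9, C11, C3, C6, C8, with C9-C11 and C6-C8 drawn as its two double bonds, so two-carbon bridges link C1 and C3 on both sides.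

As drawn, from left to right, this step is a loss of dihydrogen from a cyclohexa-1,4-diene to an arene.

Two bonds break, H1-C1 and C3-H3, and one forms, H1-H3, which makes a molecule of dihydrogen from one hydrogen of each of the two carbons. The four ring bonds C1-C9, C1-C8, C11-C3 and C3-C6, drawn single in the reactant, gain double-bond character. C9-C11 and C6-C8, drawn double in the reactant, lose double-bond character. What is new in the product is a benzene ring on those six carbons, in which C1 bears the pentafluorophenyl ring and no hydrogen, and C3 bears one hydrogen. The bond from C1 to the fluorinated ring and the five carbon-fluorine bonds are drawn alike on both sides.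

Gas phase, electronic energies, barriers from the reactant at its lowest located minimum; the geometries come from B3LYP-D3(BJ)/def2-SVP. At M06-2X/def2-TZVP this step's barrier is 50.3 kcal/mol, at ωB97M-V/def2-TZVP 49.8 kcal/mol: a move by -0.5 kcal/mol. In its class, 73 steps computed alike, the same change comes to -0.7 kcal/mol in the median and to between -0.9 kcal/mol and -0.4 kcal/mol in eight of ten: this step lies inside that span. In eight of ten or more of these steps the class's median, added to the barrier at M06-2X/def2-TZVP, gave the barrier at ωB97M-V/def2-TZVP to within 0.3 kcal/mol: on a next step of the class computed alike allow for that much. For this step too the sum came within the allowance: 49.6 kcal/mol, 0.2 kcal/mol from its barrier at ωB97M-V/def2-TZVP; with nothing added the two barriers lie 0.5 kcal/mol apart; this step is one of the 73 steps counted.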